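A: All the forecaster had were the structures, the bonds that change, the level, the medium and the question; it saw no number of the calculation.

B: Which structures?

A: The step as drawn is `F[C:6](=[CH2:7])/[CH:4]=[CH:3]/CCC/[CH:1]=[CH:8]/F>>F[C:6]1=[CH:4][C@@H:3]2CCC[C@@H:1]2[C@@H:8](F)[CH2:7]1`.

B: Read it for me, atom by atom.

A: C7, C6, C4 and C3 make up the diene, with a fluorine on C6. C1 and C8 carry the other double bond, with a fluorine on C8. Three methylene groups link C3 to C1.

B: And what has that to be called?

A: As drawn, from left to right, this step is an intramolecular Diels-Alder reaction.

B: Which bonds change as drawn?

A: C7-C8 forms and C3-C1 forms. C6-C4 rises to a double bond. C7-C6 drops to a single bond, C4-C3 drops to a single bond and C8-C1 drops to a single bond. The product as drawn holds a five-membered ring fused to a six-membered ring.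

B: What did the forecaster make of the two new bonds?

A: The forecaster reasoned that the short chain would hold C3 and C1 close. It expected C3-C1 to be the shorter of the two at the transition state.

B: And C7-C8?

A: The forecaster expected that distance to be noticeably longer. It reasoned that the fluorine on C8 would make that carbon a poorer partner for C7.

B: What about the barrier?

A: The forecaster judged that neither partner would be strongly activated. It thought the fluorinated alkene would be sluggish and expected the fluorine on C6 to add only a slight polarization. It inferred its figure for the barrier from these points.

B: And the look of the transition state?

A: The forecaster concluded that it would be central. It reasoned that both new bonds would still be long and that the array of reacting atoms would be only partly delocalized.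

B: Take the lengths one at a time, beginning with the bond inside the tethered ring.

A: The calculation has C3-C1 measuring 2.29 Å at the transition state. The forecast of 2.15 Å for C3-C1 came out 0.14 Å too short, which counts as a hit.

B: Now the other one.

A: Here the optimised structure has C7-C8 measuring 2.18 Å. The forecast of 2.45 Å for C7-C8 came out 0.27 Å too long.

B: Set the two side by side for me.

A: C3-C1 at the transition state, 2.29 Å, is longer than C7-C8, 2.18 Å. The forecast that C3-C1 would be the shorter of the two does not hold. For scale, the path ends with C7-C8 measuring 1.52 Å at the product end of the path and C3-C1 measuring 1.55 Å.

B: Which ring fusion does the saddle point carry?

A: It is cis: on the reacting bond where the rings meet, the two atoms that lie in neither ring stand on the same side.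

B: How high is the climb?

A: For the energies, the level is M06-2X/def2-TZVP//B3LYP-D3(BJ)/def2-SVP in the gas phase, the energies are given in enthalpy and a barrier is counted from the minimum at the reactant end of the path, unless something else is named. In the calculation the step carries a barrier of 27.3 kcal/mol in enthalpy above the minimum at the reactant end of the path at M06-2X/def2-TZVP//B3LYP-D3(BJ)/def2-SVP in the gas phase. The blind forecast of 27.0 kcal/mol for the barrier in enthalpy above the minimum at the reactant end of the path at M06-2X/def2-TZVP//B3LYP-D3(BJ)/def2-SVP in the gas phase came out 0.3 kcal/mol too low, which counts as a hit.

B: And the far end of the path?

A: Next comes a -38.2 kcal/mol reaction energy in enthalpy between the minima at the two ends of the path at M06-2X/def2-TZVP//B3LYP-D3(BJ)/def2-SVP in the gas phase.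

B: How far have the bonds come by the saddle point?

A: Charges are IAO charges and bond orders are Wiberg bond orders in the IAO basis, at B3LYP-D3(BJ)/def2-SVP. The new bonds stand at C7-C8 with a bond order of 0.38 at the transition state and C3-C1 with a bond order of 0.33. Along the diene there are C6-C4 with a bond order of 1.35, C7-C6 with a bond order of 1.45 and C4-C3 with a bond order of 1.48. The other double bond appears as C8-C1 with a bond order of 1.47.

B: Is there any intermediate stage on the way?

A: Along the path the bonds change in one stage.

B: In percentages, then?

A: C7-C8 has made 39% of its change in bond order at the transition state, and C3-C1 has made 34% of its change in bond order. The two forming bonds have made 36% of their change in bond order on average.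

B: Where does that put the transition state?

A: The blind forecast that the transition state would be central does not hold: the transition state is early.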